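Which groups sit on the reacting atoms? The step as drawn is `CO[B:7](OC)[CH2:6]/[CH:5]=[CH:8]/C.FC(F)[CH:4]=[O:1]>>CO[B:7](OC)[O:1][C@@H:4](C(F)F)[C@H:8](C)[CH:5]=[CH2:6]`. As drawn, from left to right, this step is an allylboration of an aldehyde. C4 bears a difluoromethyl group and the double bond to O1. B7 carries two methoxy groups and is joined to C6, and C8 carries a methyl group. What has to change? C8-C4 forms, B7-O1 forms, C6-B7 breaks, C5-C6 rises to a double bond, C8-C5 drops to a single bond and O1-C4 drops to a single bond. At the saddle point the reacting atoms form a ring of six atoms, a boat.

What could be said from the structures alone? The forecaster reasoned that the difluoromethyl group would make C4 a much better electrophile. The two methoxy groups were expected to blunt the Lewis acidity of B7. The forecaster judged the boat ring a less comfortable arrangement than a chair. The forecaster expected a strong boron-oxygen bond and a carbon-carbon sigma bond to outweigh the lost carbon-boron bond and carbon-oxygen pi bond. It reasoned that the electron-poor aldehyde would push the energy further down.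

How high is the barrier, and counted from where? Barriers are counted from the separated molecules; unless something else is named they are given in electronic energy, in the gas phase, at ωB97M-V/def2-TZVP//B3LYP-D3(BJ)/def2-SVP. The calculation arrives at a barrier of 10.5 kcal/mol in electronic energy above the separated molecules at ωB97M-V/def2-TZVP//B3LYP-D3(BJ)/def2-SVP in the gas phase. The blind forecast of 18.0 kcal/mol for the barrier in electronic energy above the separated molecules at ωB97M-V/def2-TZVP//B3LYP-D3(BJ)/def2-SVP in the gas phase lies 7.5 kcal/mol over the calculated value.

Is that the one number for this saddle point? With zero-point energy the figure becomes a barrier of 12.1 kcal/mol in electronic energy with zero-point energy above the separated molecules at ωB97M-V/def2-TZVP//B3LYP-D3(BJ)/def2-SVP in the gas phase. As enthalpy it stands as a barrier of 10.9 kcal/mol in enthalpy above the separated molecules at ωB97M-V/def2-TZVP//B3LYP-D3(BJ)/def2-SVP in the gas phase. What would a rate ask for? The free energy of activation is the difference in free energy between the saddle point and its starting molecules, the quantity that enters a rate. The harmonic treatment gives a barrier of 27.8 kcal/mol in free energy (harmonic, 1 atm) above the separated molecules at ωB97M-V/def2-TZVP//B3LYP-D3(BJ)/def2-SVP in the gas phase. The treatment of low modes brings a barrier of 27.2 kcal/mol in free energy (low modes after Grimme, 1 atm) above the separated molecules at ωB97M-V/def2-TZVP//B3LYP-D3(BJ)/def2-SVP in the gas phase. Does the standard state matter? The harmonic treatment now gives a barrier of 25.9 kcal/mol in free energy (harmonic, 1 M) above the separated molecules at ωB97M-V/def2-TZVP//B3LYP-D3(BJ)/def2-SVP in the gas phase, and the low-mode treatment gives a barrier of 25.3 kcal/mol in free energy (low modes after Grimme, 1 M) above the separated molecules at ωB97M-V/def2-TZVP//B3LYP-D3(BJ)/def2-SVP in the gas phase.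

What happens on the same structures at other levels? Keeping the structures of the saddle point and of the minima on both sides as B3LYP-D3(BJ)/def2-SVP gave them, the barrier in electronic energy above the separated molecules in the gas phase is 2.5 kcal/mol at B3LYP-D3(BJ)/def2-SVP, 7.9 kcal/mol at M06-2X/6-311+G(d,p), 7.5 kcal/mol at PBE0-D3(BJ)/def2-TZVP, 13.5 kcal/mol at ωB97X-D/def2-TZVP and 10.5 kcal/mol at ωB97M-V/def2-TZVP. Take the shifts singly. The first case: set against B3LYP-D3(BJ)/def2-SVP, M06-2X/6-311+G(d,p)//B3LYP-D3(BJ)/def2-SVP raises the barrier, counted from the separated molecules, by 5.4 kcal/mol, both in electronic energy in the gas phase. The second: set against B3LYP-D3(BJ)/def2-SVP, PBE0-D3(BJ)/def2-TZVP//B3LYP-D3(BJ)/def2-SVP raises the barrier, counted from the separated molecules, by 5.0 kcal/mol, both in electronic energy in the gas phase. The third: set against B3LYP-D3(BJ)/def2-SVP, ωB97X-D/def2-TZVP//B3LYP-D3(BJ)/def2-SVP raises the barrier, counted from the separated molecules, by 11.0 kcal/mol, both in electronic energy in the gas phase.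

What of a surrounding medium? Four continuum settings remain to be asked about. First, going from the gas phase to a conductor-like polarizable continuum model of acetonitrile at B3LYP-D3(BJ)/def2-SVP, in electronic energy, moves the barrier, counted from the separated molecules, by 0.7 kcal/mol, which counts as about the same. Second, going from the gas phase to the SMD (solvation model based on density) continuum model of acetonitrile at B3LYP-D3(BJ)/def2-SVP, in electronic energy, moves the barrier, counted from the separated molecules, by 0.8 kcal/mol, which counts as about the same. Third, going from the gas phase to a conductor-like polarizable continuum model of toluene at B3LYP-D3(BJ)/def2-SVP, in electronic energy, moves the barrier, counted from the separated molecules, by 0.5 kcal/mol, which counts as about the same. Fourth, going from the gas phase to the SMD (solvation model based on density) continuum model of toluene at B3LYP-D3(BJ)/def2-SVP, in electronic energy, raises the barrier, counted from the separated molecules, by 1.1 kcal/mol.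

Where does the step lead? The path shows a -40.0 kcal/mol reaction energy in electronic energy between the minima at the two ends of the path at B3LYP-D3(BJ)/def2-SVP in the gas phase. It also shows a -41.2 kcal/mol reaction energy in electronic energy between the minima at the two ends of the path at ωB97M-V/def2-TZVP//B3LYP-D3(BJ)/def2-SVP in the gas phase. The calculation also reports a -50.4 kcal/mol reaction energy in electronic energy between the separate, relaxed molecules of the two sides at ωB97M-V/def2-TZVP//B3LYP-D3(BJ)/def2-SVP in the gas phase. The blind forecast of -28.0 kcal/mol for the reaction energy in electronic energy between the separate, relaxed molecules of the two sides at ωB97M-V/def2-TZVP//B3LYP-D3(BJ)/def2-SVP in the gas phase lies 22.4 kcal/mol over the calculated value.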